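Someone who sees only the structures starts from the open chain on the left and the five-membered ring on the right: `COC(=O)[C:6](/[CH:9]=[N:4]/C1CC1)=[N+:3]=[N-:1]>>COC(=O)[c:6]1[cH:9][n:4](C2CC2)[n:1][n:3]1`. The step drawn here, read from left to right, is a ring closure of an alpha-diazoimine to a 1,2,3-triazole.

Which atoms are involved? C6 carries the ester group and the diazo unit, and C9 is the imine carbon, with N4 bearing the cyclopropyl group. On the right N4 is bonded to N1, and the ring runs N4, N1, N3, C6, C9. N4-N1 is the one bond that forms. No bond breaks. C9-C6, N4-C9 and N3-N1 keep their atoms bonded on both sides.

What should the closure look like? The forecaster pictured the lone pair of N4 attacking N1 in one concerted motion. It reasoned that the closure would be strongly exothermic, and that a step like this should have an early transition state. The forecaster expected N4-N1 to be long at that point, with the bond still far from its final length.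

What should the climb cost? The forecaster judged the reactant geometry favourable for closure. It expected the rotation about C9-C6 to cost only a little. It thought the cyclopropyl group on N4 would do little to block the approach. The forecaster reasoned that the ester group on C6 should stabilise the open form and raise the barrier. It concluded with one figure for the climb.

How high is the climb? In the calculation, the level is ωB97M-V/def2-TZVP//B3LYP-D3(BJ)/def2-SVP in the gas phase and the energies are given in electronic energy, unless something else is named; a barrier is counted from the reactant at its lowest located minimum. With the saddle point and the minima on both sides kept as optimised at B3LYP-D3(BJ)/def2-SVP, the barrier in electronic energy above the reactant at its lowest located minimum in the gas phase comes to 7.9 kcal/mol at B3LYP-D3(BJ)/def2-SVP, 8.9 kcal/mol at B3LYP-D3(BJ)/def2-TZVP, 12.3 kcal/mol at M06-2X/6-311+G(d,p), 9.4 kcal/mol at ωB97X-D/def2-SVP and 10.2 kcal/mol at ωB97M-V/def2-TZVP. The blind forecast of 14.0 kcal/mol for the barrier in electronic energy above the reactant at its lowest located minimum at ωB97M-V/def2-TZVP//B3LYP-D3(BJ)/def2-SVP in the gas phase came out 3.8 kcal/mol too high.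

Does the medium move the barrier? Going from the gas phase to the SMD (solvation model based on density) continuum model of acetonitrile at B3LYP-D3(BJ)/def2-SVP, in electronic energy, moves the barrier, counted from the reactant at its lowest located minimum, by 0.9 kcal/mol, which counts as about the same. Going from the gas phase to the SMD (solvation model based on density) continuum model of toluene at B3LYP-D3(BJ)/def2-SVP, in electronic energy, moves the barrier, counted from the reactant at its lowest located minimum, by 0.8 kcal/mol, which counts as about the same.

What separates the two ends of the step? For the whole step the calculation has a reaction energy of -19.3 kcal/mol in electronic energy between the separate, relaxed molecules of the two sides at ωB97M-V/def2-TZVP//B3LYP-D3(BJ)/def2-SVP in the gas phase.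

What marks the saddle point? The optimised structure carries a single imaginary frequency of 156i cm-1.

How long is the new bond there? The finished ring has N4-N1 at 1.35 Å at the product end of the path. Back along the path stands N4-N1 at 2.20 Å at the transition state. The forecast of 2.05 Å for N4-N1 came out 0.15 Å too short, which counts as a hit.

The next questions concern charges and bond orders, and the bond orders are of Wiberg's kind, in the IAO basis and the charges are IAO charges, at B3LYP-D3(BJ)/def2-SVP.

What happens to the charge on the two joining atoms? The path runs from -0.29 e on N4 at the reactant end of the path to -0.22 e on N4 at the transition state. At the other end of the new bond it runs from -0.04 e on N1 at the reactant end of the path to -0.03 e on N1 at the transition state.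

How far have the bonds come? The optimised structure shows N4-N1 with a bond order of 0.34, beside N3-N1 with a bond order of 2.21. Along the rest of the forming ring stand C9-C6 with a bond order of 1.15 and N4-C9 with a bond order of 1.74. N4-N1 stands at 25% of its change in bond order. The blind forecast that the transition state would be early holds: this is an early transition state.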